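Which bonds have to be made and which broken in `C[N-:1][N+:2]#[C:7]c1ccc(F)cc1.C=[C:6]=[CH2:4]>>C=[C:6]1[N:1](C)[N:2]=[C:7](c2ccc(F)cc2)[CH2:4]1`?

Two bonds have to be made, C7-C4 and N1-C6, and no bonded pair of atoms comes apart: C7-N2 drops to a double bond and C4-C6 drops to a single bond. The step drawn here, read from left to right, is a 1,3-dipolar cycloaddition of a nitrile imine to an alkene. Take the left side of the arrow. The nitrile imine is `C[N-:1][N+:2]#[C:7]c1ccc(F)cc1`, a chain that runs from N1 through N2 to C7. N1 carries the methyl group and the formal negative charge, N2 carries the formal positive charge and is triply bonded to C7, and C7 carries the para-fluorophenyl group. Its partner is allene, `C=[C:6]=[CH2:4]`, three carbons in a row joined by two double bonds. C6 is the middle carbon, C4 is one methylene end, and the other methylene end bears no label. On the right side stands a single molecule with no formal charges, `C=[C:6]1[N:1](C)[N:2]=[C:7](c2ccc(F)cc2)[CH2:4]1`, which contains a five-membered ring of C6, N1, N2, C7 and C4. C4 is a ring methylene bonded to C6 and C7. C6 carries an exocyclic double bond to the unlabelled methylene carbon.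

The geometries come from B3LYP-D3(BJ)/def2-SVP and stay the same at both levels; each reaction energy is taken between the separate, relaxed molecules of the two sides; the energies are electronic, in the gas phase. This step's reaction energy reads -85.8 kcal/mol at B3LYP-D3(BJ)/def2-SVP and -77.6 kcal/mol at B3LYP-D3(BJ)/def2-TZVP; that is a shift of +8.2 kcal/mol. Within the class, over 323 counted steps, the shift has its median at +6.8 kcal/mol; +5.8 kcal/mol to +9.1 kcal/mol holds eight of ten; this step is among those counted and lies inside that span. As to a further step of the class, the reaction energy at B3LYP-D3(BJ)/def2-TZVP is estimated as the one at B3LYP-D3(BJ)/def2-SVP plus 6.8 kcal/mol, give or take 2.3 kcal/mol, that span's farthest reach from its median; such a margin covers the move from one level to the other and says nothing of the error left at the second. Applied to this step, the rule turns -85.8 kcal/mol into -79.0 kcal/mol (plus 6.8 kcal/mol), against -77.6 kcal/mol at B3LYP-D3(BJ)/def2-TZVP; the two values lie 1.4 kcal/mol apart, inside the margin.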